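Can you walk me through this reaction, bond by bond?

Gladly. Begin at the reactant end of the path, with the structures as drawn: `c1cc[n:3]c(C2CC2)c1.C[C:1]1(C(F)(F)F)[O:6][O:4]1>>c1cc[n+:3]([O-:6])c(C2CC2)c1.C[C:1](C(F)(F)F)=[O:4]`. The step drawn here, read from left to right, is an oxidation of a pyridine at nitrogen to its N-oxide by a dioxirane. On the left stand two partners. One is `c1ccc(C2CC2)[n:3]c1`, a six-membered ring of five carbons and one nitrogen, with a three-membered carbon ring attached. The ring nitrogen carries the label N3, and the three-membered carbon ring is attached to a ring carbon directly bonded to N3. The other partner is `C[C:1]1(C(F)(F)F)[O:6][O:4]1`, a three-membered ring of one carbon and two oxygens, whose carbon bears a methyl group and a trifluoromethyl group. That carbon is C1, and the two oxygens are O4 and O6.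

On the right, `[O-:6][n+:3]1ccccc1C1CC1` has O6 bonded to N3, with a formal positive charge on N3 and a formal negative charge on O6. Beside it stands `C[C:1](=[O:4])C(F)(F)F`, where O4 stays on C1. Reading across the arrow, N3-O6 forms, O6-O4 breaks and O6-C1 breaks. O4-C1 rises to a double bond. In the drawing, O6 starts with two bonds, one to O4 and one to C1, and ends with a single bond to N3. So O6 is the atom to follow.

Now for the calculation. Unless something else is named, barriers are counted from the complex of the two partners and given in electronic energy, in the gas phase, at B3LYP-D3(BJ)/def2-SVP. By bond order is meant the Wiberg bond order in the IAO basis. Look at O6 and its neighbours N3, O4 and C1: 3% of the way along the stretch of the path in which the bonds change, the electronic energy at B3LYP-D3(BJ)/def2-SVP in the gas phase lies 2.9 kcal/mol above the complex of the two partners; N3-O6 measures 2.28 Å (bond order 0.10), O6-O4 measures 1.57 Å (0.85), O6-C1 measures 1.37 Å (0.95).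

Where does the transition state lie? The transition state lies at 37% of the stretch of the path in which the bonds change. How far have the bonds come at that point? The three forming and breaking bonds have made 33% of their change in bond order at the transition state, on average: by that measure (under 40% early, over 60% late) it is early; where it lies on the way, in per cent of the stretch, is another measure. How high is the climb to it? In the calculation it comes to a 6.7 kcal/mol barrier at B3LYP-D3(BJ)/def2-SVP in the gas phase, in electronic energy, above the complex of the two partners. Beside that stands a 16.6 kcal/mol barrier at ωB97M-V/def2-TZVP//B3LYP-D3(BJ)/def2-SVP in the gas phase, in electronic energy, above the complex of the two partners.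

How does the new N3-O6 bond stand against O6-C1 at the saddle point? At the transition state, N3-O6 is further along than O6-C1. And the two bonds that O6 must give up: do they break together or one after the other? Along the path O6-C1 lags behind O6-O4. Along the path the bonds change in one stage.

Read O6 again against N3, O4 and C1: 74% of the way along the stretch of the path in which the bonds change, the electronic energy at B3LYP-D3(BJ)/def2-SVP in the gas phase lies 21.1 kcal/mol below the complex of the two partners; N3-O6 measures 1.35 Å (bond order 1.10), O6-O4 measures 2.33 Å (0.10), O6-C1 measures 1.83 Å (0.30). The path goes on beyond the point at 74% of that stretch: the energy there is still 15.7 kcal/mol above the minimum at the product end of the path. The calculation gives a reaction energy of -36.8 kcal/mol at B3LYP-D3(BJ)/def2-SVP in the gas phase, in electronic energy, between the minima at the two ends of the path.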